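The bonds to be made and broken are named by the atom labels of the reaction `C[C@H:7]([OH:5])[C@@:9](C)(O)[C:3]#N>>C[C@@H:7]([C:3]#N)[C:9](C)(O)[OH:5]`. The steps classed with this one are steps that start from one molecule, taken from two public data sets and computed anew; they share one pattern of bonds with it: a carbon-carbon bond forms, a carbon-oxygen bond forms, a carbon-carbon bond breaks and a carbon-oxygen bond breaks. For the class it counts which bonds change and which of them share an atom, nothing else in the molecule; no member has more than 10 non-hydrogen atoms. Two bonds form, C7-C3 and C9-O5, and two bonds break, C9-C3 and C7-O5. The reactant is one neutral, open-chain molecule with a backbone of four carbons, whose two inner carbons are C7 and C9. C7, a secondary alcohol carbon, bears a methyl group, a hydrogen and the hydroxyl oxygen O5. C9, the cyanohydrin carbon, bears a methyl group, a second hydroxyl group and the cyano group, attached through its carbon C3. Both C7 and C9 are drawn as stereocentres. At the saddle point the reacting atoms form a ring of four atoms: C7, C3, C9 and O5. In the product the new bonds leave the cyano group on C7, in place of the hydroxyl group there, and two hydroxyl groups on C9, a geminal diol, and only C7 carries a stereo mark. One level throughout, B3LYP-D3(BJ)/def2-SVP, geometries and harmonic frequencies included; 298.15 K, an ideal gas at 1 atm; in this class one molecule passes through the saddle point; each barrier is taken from the minimum at the reactant end of the path. To reach a free energy of activation the electronic barrier is corrected for zero-point energy, for thermal enthalpy and, through minus the temperature times its change, for entropy. -4.7 kcal/mol: that is the correction of this step, whose barrier is 84.2 kcal/mol in electronic energy and 79.5 kcal/mol in free energy. The class is counted over 92 steps: their median correction is -4.9 kcal/mol, and four in five of them fall between -6.5 kcal/mol and -2.4 kcal/mol; the step told here lies inside that range. On a further step of the class take 4.9 kcal/mol off the electronic barrier and keep a margin of 2.5 kcal/mol: that held in at least four of five counted steps. Here: 79.3 kcal/mol with the median correction, 79.5 kcal/mol by the calculation: 0.2 kcal/mol apart, inside the margin.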